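Question: which bonds change between the labelled atoms in `COC(=O)[C:10]1=[C:1](c2cccc(Cl)c2)[N:9](C)[C:6](=[O:3])[C:7]1=[O:4]>>COC(=O)[C:10](/[C:1](c1cccc(Cl)c1)=[N:9]/C)=[C:7]=[O:4].[C-:6]#[O+:3]`, and what stands at those atoms? As drawn, from left to right, this step is a loss of carbon monoxide from a pyrrole-2,3-dione to an imidoylketene.

C10 bears the methyl ester group, C1 a phenyl group with chlorine at a meta position, and N9 a methyl group. C6 and C7 are neighbouring carbonyl carbons: C6 is bonded to O3 and N9, and C7 is bonded to O4 and C10. In the reactant these atoms form a five-membered ring of C10, C1, N9, C6 and C7, with a double bond between C10 and C1. Two bonds of that ring break: N9-C6 and C6-C7. C6 leaves with O3 as carbon monoxide, `[C-:6]#[O+:3]`, a neutral molecule drawn with a triple bond between C6 and O3, a negative formal charge on C6 and a positive one on O3. The other product, `C/[N:9]=[C:1](/[C:10](=[C:7]=[O:4])C(=O)OC)c1cccc(Cl)c1`, holds no five-membered ring. In it, N9-C1 rises to a double bond, and this is the imidoyl unit. C10-C1 drops to a single bond. C7-C10 rises to a double bond, and C7 is the central carbon of the ketene, with double bonds to C10 and O4.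

The geometries are those optimised in the gas phase, and a solvent model enters by single-point energies on them; each barrier stands above the reactant at its lowest located minimum; barriers are told in electronic energy, at B3LYP-D3(BJ)/def2-SVP. From the gas phase to a conductor-like polarizable continuum model of acetonitrile this step's barrier goes from 45.4 kcal/mol to 50.9 kcal/mol: a change of +5.5 kcal/mol. Across the 245 steps counted in this class, the same change of medium shifts the barrier by +5.1 kcal/mol in the median, and by +4.0 kcal/mol to +6.0 kcal/mol in eight of ten; this step belongs to those counted and lies within that span. Should a further step of the class come up, the class's rule gives that step's barrier in the conductor-like model of acetonitrile as the one in the gas phase plus 5.1 kcal/mol; the margin that goes with the estimate is 1.1 kcal/mol (so far does the span reach from its median); that margin is on the change of medium alone. On the present step 45.4 kcal/mol plus 5.1 kcal/mol comes out at 50.5 kcal/mol; the calculation in the conductor-like model of acetonitrile gives 50.9 kcal/mol, so that 0.4 kcal/mol lies between the two, inside the margin; the barrier in the gas phase, left as it is, lies 5.5 kcal/mol from the value computed in the conductor-like model of acetonitrile.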